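`[CH3:4][OH:9].Fc1ccccc1[N:1]=[CH2:2]`

What do the structures fix before any number is needed? The group on N1 is a 2-fluorophenyl ring in `[CH2:2]=[N:1]c1ccccc1F` and an isobutyl chain in `[CH2:2]=[N:1]CC(C)C`, while C2 carries two hydrogens in both. The partner in both members is methanol, `[CH3:4][OH:9]`, with C4 and O9 as its reacting atoms. Drawn for the 2-fluorophenyl member, the reaction is `[CH3:4][OH:9].Fc1ccccc1[N:1]=[CH2:2]>>[CH2:4]=[O:9].Fc1ccccc1[NH:1][CH3:2]`. H4-C2 and H9-N1 form; H4-C4 and O9-H9 break. The varied group stands directly on N1, an atom that gains a bond, and nothing else differs.

What would one predict from that much? The forecaster reasoned that the hydride-like shift of H4 onto C2 was the critical event. It expected the aryl ring to pull electron density from C2 and to spread the charge developing on N1. The forecaster thought the ortho fluorine would reinforce this pull. It reasoned that the isobutyl chain would leave C2 a poorer hydride acceptor and offer no way to delocalize charge. The forecaster expected the 2-fluorophenyl member to have the lower barrier and guessed at the size of the gap.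

First the terms of the comparison: what follows is electronic energy at ωB97M-V/def2-TZVP on geometries from B3LYP-D3(BJ)/def2-SVP in the gas phase wherever nothing else is named, with each barrier counted from the separated molecules. Between the two members, the barrier in electronic energy above the separated molecules at ωB97M-V/def2-TZVP//B3LYP-D3(BJ)/def2-SVP in the gas phase of the isobutyl member lies 1.3 kcal/mol above that of the 2-fluorophenyl member. The blind forecast that the 2-fluorophenyl member would have the lower barrier holds: the barrier in electronic energy above the separated molecules at ωB97M-V/def2-TZVP//B3LYP-D3(BJ)/def2-SVP in the gas phase for the 2-fluorophenyl member, 28.1 kcal/mol, is lower than that for the isobutyl member, 29.4 kcal/mol. As for the size of the gap, the blind forecast of 3.0 kcal/mol for the gap by which the 2-fluorophenyl member would lie below the other, both barriers taken in electronic energy above the separated molecules at ωB97M-V/def2-TZVP//B3LYP-D3(BJ)/def2-SVP in the gas phase, came out 1.7 kcal/mol too large, which counts as a hit.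

Two barriers leave open what happens at the saddle points, and that has to be asked bond by bond. One definition comes before any bond is judged: by bond order is meant the Wiberg bond order in the IAO basis, by charge the IAO charge, at B3LYP-D3(BJ)/def2-SVP.

The group stands on N1. The bond to ask about now is H9-N1. How does it stand beside H4-C2? At the transition state of the 2-fluorophenyl member, H9-N1 is further along than H4-C2, and at the transition state of the isobutyl member, H4-C2 is less advanced than H9-N1. And beside H4-C4, the bond that H4 has to leave? H9-N1 is further along than H4-C4 at the transition state of the 2-fluorophenyl member, and at the transition state of the isobutyl member, H4-C4 is less advanced than H9-N1.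

How far has O9-H9 come, set against H9-N1? O9-H9 and H9-N1 are about equally far along at the transition state of the 2-fluorophenyl member, and at the transition state of the isobutyl member, O9-H9 and H9-N1 are about equally far along. What of the two bonds at H4? At the transition state of the 2-fluorophenyl member, H4-C4 and H4-C2 are about equally far along, and at the transition state of the isobutyl member, H4-C4 and H4-C2 are about equally far along.

Where on the path does the saddle point sit? The transition state is central in both members. What remains to check are the charges on the reacting atoms and the evenness of the bond changes. The two members are about the same in the mean share of their change in bond order that the four forming and breaking bonds have made, the charge on H4, the charge on C4, the charge on O9, the charge on H9, the charge on C2, the charge on N1 and the synchronicity, all at the transition state.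

Where does the step end? The reaction energy in electronic energy between the separate, relaxed molecules of the two sides at ωB97M-V/def2-TZVP//B3LYP-D3(BJ)/def2-SVP in the gas phase for the 2-fluorophenyl member, -8.5 kcal/mol, is lower than that for the isobutyl member, -2.2 kcal/mol.

Does the order of the two barriers hang on the method used for the energies? The barrier in electronic energy above the separated molecules at B3LYP-D3(BJ)/def2-SVP in the gas phase for the 2-fluorophenyl member, 16.8 kcal/mol, is lower than that for the isobutyl member, 18.2 kcal/mol.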